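The forecaster could see the two drawn structures, the atom labels and the list of bonds that change. It could see no energy, no distance and no geometry from the calculation. The starting material is `C=[C:8]([N:9]=[CH2:3])[NH:6][C:1](=C)C` and the product is `C=[C:8]([N+:9](=[CH2:3])[C:1](=C)C)[NH-:6]`. In the starting material C8 carries two nitrogens. N6 bears a hydrogen and the isopropenyl carbon C1, and N9 is double-bonded to the methylene carbon C3. On the way to the product, N6-C1 breaks and C1-N9 forms. The isopropenyl group thus moves from one nitrogen to the other across C8. As drawn, the product has a formal positive charge on N9, which now carries three carbons, and a formal negative charge on N6, which keeps only C8 and its hydrogen.

From this the forecaster reasoned that the migrating carbon is trigonal and would have no low-lying empty orbital to ease a bridged passage. It reasoned that C1 would have to be held by both nitrogens at once in a small cyclic arrangement, and that such a shift should be costly. The forecaster mistakenly argued that the opposite charges of the product would find nothing in the molecule to spread them out (in fact the anionic N6 is conjugated with the double bond at C8, and the iminium charge is shared with C3), and concluded that the product should lie high above the starting material. The forecaster inferred that a transition state on such a climb should look like the product. It pictured the bond from C1 to N9 as a stretched single bond, and it pictured the bond from N6 to C1 as clearly broken. The methyl group and the methylene ends were expected to change nothing in kind. On these arguments the forecaster committed to a barrier, to two distances at the transition state and to a late transition state.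

Now to the calculation, geometry ahead of energy. The old link is the natural starting point, and the optimised starting structure has N6-C1 measuring 1.40 Å at the reactant end of the path. At the saddle point the same link appears as N6-C1 measuring 1.82 Å at the transition state. The forecast of 2.10 Å for N6-C1 was 0.28 Å too long. The new link is the other thing to check at that point, and the computed structure shows C1-N9 measuring 1.61 Å. For this second distance, the forecast of 1.75 Å for C1-N9 was 0.14 Å too long, which counts as a hit. For reference, the finished bond is C1-N9 measuring 1.43 Å at the product end of the path.

Distances say where the atoms stand, and bond orders say how much bonding is in place. A word on definitions: charges are IAO charges and bond orders are Wiberg bond orders in the IAO basis, at B3LYP-D3(BJ)/def2-SVP. By that count the saddle point has C1-N9 with a bond order of 0.73 at the transition state and N6-C1 with a bond order of 0.52. Set against the whole change of each bond, C1-N9 stands at 71% of its change in bond order, and N6-C1 stands at 54% of its change in bond order. The average is the number to look at for the position of the saddle point: on average the two forming and breaking bonds stand at 63% of their change in bond order. Concerning that position, the blind forecast that the transition state would be late holds: the transition state is late. The calculation also finds that the path runs in one stage.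

The charges on the two nitrogens can be followed in the same way. The starting structure has N9 with a charge of -0.24 e at the reactant end of the path, and the saddle point has N9 with a charge of 0.00 e at the transition state. The other nitrogen starts as N6 with a charge of -0.28 e at the reactant end of the path and becomes N6 with a charge of -0.47 e at the transition state.

What remains is the cost. One convention covers the energies: unless something else is named, an energy here is an electronic energy at ωB97M-V/def2-TZVP on geometries from B3LYP-D3(BJ)/def2-SVP in the gas phase, and a barrier is counted from the minimum at the reactant end of the path. The end of the path comes with a reaction energy of 40.1 kcal/mol in electronic energy between the minima at the two ends of the path at ωB97M-V/def2-TZVP//B3LYP-D3(BJ)/def2-SVP in the gas phase. The climb to the saddle point comes out as a barrier of 67.1 kcal/mol in electronic energy above the minimum at the reactant end of the path at ωB97M-V/def2-TZVP//B3LYP-D3(BJ)/def2-SVP in the gas phase. The blind forecast of 55.0 kcal/mol for the barrier in electronic energy above the minimum at the reactant end of the path at ωB97M-V/def2-TZVP//B3LYP-D3(BJ)/def2-SVP in the gas phase was 12.1 kcal/mol too low.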